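Which bonds change in this step, and between which atoms?

Let us take it slowly, beginning with the groups that sit on the reacting atoms in the reaction as drawn: `C[S@@:2](=[O:7])[CH2:5][CH2:8]C(=O)C(F)(F)F>>C[S:2][OH:7].O=C(C(F)(F)F)[CH:8]=[CH2:5]`. The step drawn here, read from left to right, is a sulfoxide syn elimination. The sulfur atom S2 is a stereocentre as drawn, and it carries a methyl group, the oxygen O7 and the methylene carbon C5. C5 is joined to S2 and to C8. C8 is also a methylene carbon: one of its two hydrogens is H8, and it bears a ketone carbonyl carbon, which in turn carries a trifluoromethyl group.

In the step, H8 passes from C8 to O7: the H8-C8 bond breaks and the H8-O7 bond forms. The C5-S2 bond breaks as well, and the molecule separates into two products. C8-C5 rises to a double bond, and S2-O7 drops to a single bond. One product is a sulfenic acid, in which O7 links S2 and H8. The other is a vinyl ketone, with C5 as a terminal methylene and the trifluoromethyl ketone group on C8.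

A barrier is counted from the reactant at its lowest located minimum; a solvent model enters by single points alone, on the geometries optimised in the gas phase; one level serves throughout, B3LYP-D3(BJ)/def2-SVP, and the energies are electronic. For this step a barrier of 13.3 kcal/mol in the gas phase stands beside one of 13.9 kcal/mol in a conductor-like polarizable continuum model of toluene, and the shift is +0.6 kcal/mol. In the class as counted, 106 steps, the barrier shifts by a median of +1.1 kcal/mol, in eight of ten steps by +0.4 kcal/mol to +1.6 kcal/mol; this step, itself counted, lies within that span. Where a further step of this class comes in, add 1.1 kcal/mol to the value in the gas phase, and the result estimates that step's barrier in the conductor-like model of toluene; that estimate has a margin of 0.7 kcal/mol, the farthest that the span runs from its median; that margin is on the change of medium alone; the margin of this class is larger than half of its median shift (0.7 kcal/mol against 1.1 kcal/mol): in eight of ten counted steps the barrier shifts the same way, by +0.4 kcal/mol at one end and +1.6 kcal/mol at the other. With this step's own numbers the rule reads 13.3 kcal/mol plus 1.1 kcal/mol, or 14.4 kcal/mol; computed in the conductor-like model of toluene, the barrier is 13.9 kcal/mol, a distance of 0.5 kcal/mol, inside the margin; with nothing added the gap would be 0.6 kcal/mol.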